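The forecaster could see two drawn molecules, the product, the list of bonds that change, and the method to be used. It could see no geometry, no energy and no orbital. The reaction as drawn is `COC(=O)C[N+:1](=[CH2:9])[O-:5].C[C:3]([N+](=O)[O-])=[CH2:4]>>COC(=O)C[N:1]1[CH2:9][CH2:4][C@@:3](C)([N+](=O)[O-])[O:5]1`. In naming the two molecules, partner A is `[CH2:9]=[N+:1]([O-:5])CC(=O)OC`, which bears N1, O5 and C9, and partner B is `[CH2:4]=[C:3](C)[N+](=O)[O-]`, which bears C3 and C4. In partner A the nitrogen N1 carries a formal positive charge, a double bond to the methylene carbon C9, a negatively charged oxygen O5, and a methylene arm that ends in a methyl ester. In partner B the carbon C3 bears a methyl group and a nitro group, and it is doubly bonded to the methylene end C4. The product `COC(=O)C[N:1]1[CH2:9][CH2:4][C@@:3](C)([N+](=O)[O-])[O:5]1` contains a ring of five atoms made of N1, C9, C4, C3 and O5. Two bonds form to close it, C9-C4 and O5-C3.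

The forecaster reasoned that C9-C4 joins two open carbon ends and should therefore be the further developed contact at the saddle point. It thought that this bond would also do the larger part in evening out the electron imbalance it assumed between the two molecules. The forecaster argued that O5-C3 would trail, because C3 already carries a methyl group and a nitro group. It thought that the oxygen would be drawn only weakly to a carbon already bonded to nitrogen, so that this contact should remain long. On the energy, the forecaster judged that the nitro group would ease the addition. It reasoned, mistakenly, that counting from a preformed complex would keep the barrier low, when a bound complex lies below the separated molecules in electronic energy and counting from it raises the barrier. It also reasoned that the substitution at C3 would add somewhat to the barrier. The forecaster concluded that the saddle point should lie on the reactant side of the path.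

The geometry comes first, at a saddle point whose reacting atoms form a ring of five atoms in the exo arrangement. For the carbon-carbon contact the optimised structure has C9-C4 at 2.10 Å at the transition state, and the same contact ends as C9-C4 at 1.53 Å at the product end of the path. The blind forecast of 2.20 Å for C9-C4 at the transition state came out 0.10 Å too long, which counts as a hit. The carbon-oxygen contact is the second distance to ask about. Here the calculation finds O5-C3 at 2.24 Å, against O5-C3 at 1.38 Å at the product end of the path. On this second distance, the blind forecast of 2.65 Å for O5-C3 at the transition state came out 0.41 Å too long.

How far has each bond come in electronic terms? A convention is needed for that question: charges are IAO charges and bond orders are Wiberg bond orders in the IAO basis, at B3LYP-D3(BJ)/def2-SVP. By this count C9-C4 has made 42% of its change in bond order at the transition state, while O5-C3 has made 24% of its change in bond order. The two can be set side by side, and the bond order of C9-C4 at the transition state, 0.43, is larger than that of O5-C3, 0.25. The bonds already present in the partners have also changed, with a bond order of 1.35 for C9-N1 at the transition state, a bond order of 1.48 for C4-C3 and a bond order of 1.26 for N1-O5. As a single figure, on average the two forming bonds stand at 33% of their change in bond order. Regarding the place of the saddle point on the path, the blind forecast that the transition state would be early holds: this is an early transition state.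

The energies remain, and they need their own convention: what follows is electronic energy with zero-point energy at ωB97M-V/def2-TZVP on geometries from B3LYP-D3(BJ)/def2-SVP in the gas phase wherever nothing else is named, with each barrier counted from the complex of the two partners. Between the two ends of the path, the computed result is a -31.6 kcal/mol reaction energy in electronic energy with zero-point energy between the minima at the two ends of the path at ωB97M-V/def2-TZVP//B3LYP-D3(BJ)/def2-SVP in the gas phase. A separate analysis takes the saddle point apart into the two deformed partners and what holds them: the 12.1 kcal/mol of electronic energy to distort partner A, the 9.1 kcal/mol of electronic energy to distort partner B and the electronic interaction energy of -21.3 kcal/mol between them add up to the barrier of -0.1 kcal/mol in electronic energy above the separated molecules at B3LYP-D3(BJ)/def2-SVP in the gas phase. The climb itself, counted from the complex, comes out as a 12.6 kcal/mol barrier in electronic energy with zero-point energy above the complex of the two partners at ωB97M-V/def2-TZVP//B3LYP-D3(BJ)/def2-SVP in the gas phase. The blind forecast of 12.5 kcal/mol for the barrier in electronic energy with zero-point energy above the complex of the two partners at ωB97M-V/def2-TZVP//B3LYP-D3(BJ)/def2-SVP in the gas phase came out 0.1 kcal/mol too low, which counts as a hit.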